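Bonds for this step, read off `FC(F)(F)C1CC[C:2](=[O+:9][O-:6])[CH2:4]C1>>FC(F)(F)[C@H]1CC[C:2]([O:9][OH:6])=[CH:4]C1`: H4-O6 forms and H4-C4 breaks. Now the structure on the left, `[O-:6][O+:9]=[C:2]1CCC(C(F)(F)F)C[CH2:4]1`. Its ring has six atoms, with C2 and C4 as neighbours, and the trifluoromethyl group stands on the ring carbon opposite C2. Outside the ring, O9 is bonded to C2 and carries the formal plus charge, while O6 is bonded to O9 alone and carries the formal minus charge. H4 starts on C4 and has to reach O6, at the far end of the chain C4, C2, O9, O6.

On the right, `[OH:6][O:9][C:2]1=[CH:4]C[C@@H](C(F)(F)F)CC1`, the former H4 is on O6. Two more changes are visible in the drawing: C4-C2 rises to a double bond and C2-O9 drops to a single bond. The formal charges are gone.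

The step drawn here, read from left to right, is a 1,4-shift of a hydrogen from the syn alkyl group of a carbonyl oxide to its end oxygen.

Questions to keep open: how high is the barrier for this hydrogen shift, how far does that barrier differ from level to level, and what does the reaction energy come to at each level? The saddle point and the minima on both sides were optimised at B3LYP-D3(BJ)/def2-SVP, and each other level here is a single point on those geometries.

Here the level is B3LYP-D3(BJ)/def2-SVP in the gas phase, energies are told in electronic energy and a barrier is measured from the reactant at its lowest located minimum, save where something else is named. For the hydrogen on its way from C4 to O6, the calculation gives a 14.8 kcal/mol barrier at B3LYP-D3(BJ)/def2-SVP in the gas phase, in electronic energy, above the reactant at its lowest located minimum. The first single point yields a 16.2 kcal/mol barrier at M06-2X/6-31G(d)//B3LYP-D3(BJ)/def2-SVP in the gas phase, in electronic energy, above the reactant at its lowest located minimum. A second functional brings a 13.0 kcal/mol barrier at PBE0-D3(BJ)/def2-SVP//B3LYP-D3(BJ)/def2-SVP in the gas phase, in electronic energy, above the reactant at its lowest located minimum. That same functional with the other basis set brings a 14.1 kcal/mol barrier at PBE0-D3(BJ)/def2-TZVP//B3LYP-D3(BJ)/def2-SVP in the gas phase, in electronic energy, above the reactant at its lowest located minimum.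

Now the product end of the path, in the same order of levels. The geometry's own level has a reaction energy of -19.6 kcal/mol at B3LYP-D3(BJ)/def2-SVP in the gas phase, in electronic energy, between the reactant and the product, each at its lowest located minimum. The first single point yields a reaction energy of -21.7 kcal/mol at M06-2X/6-31G(d)//B3LYP-D3(BJ)/def2-SVP in the gas phase, in electronic energy, between the reactant and the product, each at its lowest located minimum. The second yields a reaction energy of -20.1 kcal/mol at PBE0-D3(BJ)/def2-SVP//B3LYP-D3(BJ)/def2-SVP in the gas phase, in electronic energy, between the reactant and the product, each at its lowest located minimum. The third yields a reaction energy of -19.2 kcal/mol at PBE0-D3(BJ)/def2-TZVP//B3LYP-D3(BJ)/def2-SVP in the gas phase, in electronic energy, between the reactant and the product, each at its lowest located minimum.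

Back to the barrier, each single point set against the geometry's own level. For the first, going from B3LYP-D3(BJ)/def2-SVP to M06-2X/6-31G(d)//B3LYP-D3(BJ)/def2-SVP, in electronic energy in the gas phase, raises the barrier, counted from the reactant at its lowest located minimum, by 1.4 kcal/mol. For the second, going from B3LYP-D3(BJ)/def2-SVP to PBE0-D3(BJ)/def2-SVP//B3LYP-D3(BJ)/def2-SVP, in electronic energy in the gas phase, lowers the barrier, counted from the reactant at its lowest located minimum, by 1.8 kcal/mol. For the third, going from B3LYP-D3(BJ)/def2-SVP to PBE0-D3(BJ)/def2-TZVP//B3LYP-D3(BJ)/def2-SVP, in electronic energy in the gas phase, moves the barrier, counted from the reactant at its lowest located minimum, by 0.7 kcal/mol: the two values count as about the same.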